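`COc1ccccc1[C:2]1=[CH:3][CH:9]=[CH:8][C@@H:6]1[SiH3:5]`

Two neighbouring carbons of a five-membered ring carry the groups that matter here. C6 bears Si5, a silyl group, along with one hydrogen, and it is the one saturated carbon of the ring. C2, joined to C6 in the ring, bears an aryl ring with a methoxy group beside the point of attachment, and it is a member of the C2-C3 double bond. C8 sits on the other side of C6, and C9 links C8 to C3.

The step as drawn is `COc1ccccc1[C:2]1=[CH:3][CH:9]=[CH:8][C@@H:6]1[SiH3:5]>>COc1ccccc1[C@@:2]1([SiH3:5])[CH:3]=[CH:9][CH:8]=[CH:6]1`. Si5-C6 breaks and Si5-C2 forms, so C2 ends up holding the aryl ring and the silyl group on one carbon. In the drawing C3-C9 and C6-C8 rise to double bonds, while C2-C3 and C9-C8 drop to single bonds. The step drawn here, read from left to right, is a [1,5]-sigmatropic shift of a silyl group around a cyclopentadiene ring.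

From these structures one would expect a single bridged transition state. The forecaster reasoned that large, polarizable silicon would span C6 and C2 at once, and that the old and new bonds to silicon would both be partial there. It reasoned that one stage would carry the whole shift. The forecaster argued that the aryl ring would lose its conjugation with the diene, and that the product would lie uphill of the reactant. That should pull the transition state toward the product side and make it late. The forecaster mistakenly held that a late transition state would have Si5-C6 stretched before Si5-C2 had shortened much (late in fact means that the new bond is largely formed), and so it expected bond breaking to lead. The forecaster judged that migration onto the aryl-bearing carbon would add a penalty to the barrier of a silyl shift.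

The level is B3LYP-D3(BJ)/def2-SVP in the gas phase and the energies are given in electronic energy, unless something else is named; a barrier is counted from the minimum at the reactant end of the path. The bond orders are of Wiberg's kind, in the IAO basis.

Now look at Si5, C6 and C2. 1% into the stretch of the path in which the bonds change, the electronic energy at B3LYP-D3(BJ)/def2-SVP in the gas phase stands at 2.9 kcal/mol above the minimum at the reactant end of the path; Si5-C2 is 2.64 Å long (bond order 0.06), Si5-C6 is 1.95 Å long (0.77).

How many stages does the path run through? The blind forecast that the path would run in one stage holds: the path has a single stage.

Where does the transition state lie? The transition state comes at 58% of the stretch of the path in which the bonds change. The blind forecast that the transition state would be late does not hold: the two forming and breaking bonds have made 57% of their change in bond order at the transition state, on average: by that measure (under 40% early, over 60% late) it is central; where it lies on the way, in per cent of the stretch, is another measure.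

Do Si5-C6 and Si5-C2 change together or one after the other? At the transition state, Si5-C6 and Si5-C2 are about equally far along. As to the sequence, the blind forecast that Si5-C6 would change before Si5-C2 along the path stays open: the calculation does not settle it.

How high is the saddle point that Si5 has to cross? The calculation gives a barrier in electronic energy above the minimum at the reactant end of the path at ωB97M-V/def2-TZVP//B3LYP-D3(BJ)/def2-SVP in the gas phase that comes to 11.0 kcal/mol. Beside it stands a barrier in electronic energy above the minimum at the reactant end of the path at B3LYP-D3(BJ)/def2-SVP in the gas phase that comes to 13.8 kcal/mol. On that height, the blind forecast of 16.0 kcal/mol for the barrier in electronic energy above the minimum at the reactant end of the path at B3LYP-D3(BJ)/def2-SVP in the gas phase came out 2.2 kcal/mol too high.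

Back to Si5 and C6 for one more point of the path. 99% into the stretch of the path in which the bonds change, the electronic energy at B3LYP-D3(BJ)/def2-SVP in the gas phase stands at 8.7 kcal/mol above the minimum at the reactant end of the path; Si5-C2 is 1.98 Å long (bond order 0.72), Si5-C6 is 2.59 Å long (0.08). The whole step carries a reaction energy in electronic energy between the minima at the two ends of the path at B3LYP-D3(BJ)/def2-SVP in the gas phase that comes to 7.6 kcal/mol.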